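Which bonds have to be made and broken in `CC[c:1]1o[cH:4][cH:3][cH:7]1.C/[N:6]=[CH:9]/C1CC1>>CC[C@:1]12O[C@H:4]([CH:3]=[CH:7]1)[C@H:9](C1CC1)[N:6]2C`? Two bonds form, C4-C9 and C1-N6. C9-N6 drops to a single bond, C3-C7 rises to a double bond, and C4-C3 and C7-C1 each drop to a single bond. No link between two atoms is lost.

As drawn, from left to right, this step is a hetero-Diels-Alder reaction of a diene with a heterodienophile.

What does the product look like? C1 carries the ethyl group, N6 the methyl group and C9 the cyclopropyl group. C1 and C4 become the two bridgeheads, linked by the oxygen, by C7 and C3, and by N6 and C9.

Where was the saddle point located? It was optimised at B3LYP-D3(BJ)/def2-SVP in gas phase, as were the minima on both sides. There the reacting atoms form a ring of six atoms, and the transition state is endo, with cyclopropyl as the reference group. Every other level named here is a single point on those geometries.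

How high is this saddle point, and what is the energy of the step from one side to the other? Energies are given in electronic energy at B3LYP-D3(BJ)/def2-SVP in the gas phase and a barrier is counted from the separated molecules, unless something else is named. For this step, the calculation finds a barrier that comes to 29.4 kcal/mol in electronic energy above the separated molecules at B3LYP-D3(BJ)/def2-SVP in the gas phase. Beside it stands a reaction energy that comes to 2.7 kcal/mol in electronic energy between the separate, relaxed molecules of the two sides at B3LYP-D3(BJ)/def2-SVP in the gas phase.

What becomes of these two numbers when the functional stays and the basis set changes? The step now has a barrier that comes to 33.8 kcal/mol in electronic energy above the separated molecules at B3LYP-D3(BJ)/def2-TZVP//B3LYP-D3(BJ)/def2-SVP in the gas phase. With it comes a reaction energy that comes to 9.5 kcal/mol in electronic energy between the separate, relaxed molecules of the two sides at B3LYP-D3(BJ)/def2-TZVP//B3LYP-D3(BJ)/def2-SVP in the gas phase. In electronic energy in the gas phase, the change from B3LYP-D3(BJ)/def2-SVP to B3LYP-D3(BJ)/def2-TZVP//B3LYP-D3(BJ)/def2-SVP raises the barrier, counted from the separated molecules, by 4.4 kcal/mol.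

The remaining level has another functional and another basis set, on the same structures. What does it give? The saddle point now carries a barrier that comes to 30.8 kcal/mol in electronic energy above the separated molecules at M06-2X/6-311+G(d,p)//B3LYP-D3(BJ)/def2-SVP in the gas phase. The two sides stand at a reaction energy that comes to -0.1 kcal/mol in electronic energy between the separate, relaxed molecules of the two sides at M06-2X/6-311+G(d,p)//B3LYP-D3(BJ)/def2-SVP in the gas phase. In electronic energy in the gas phase, the change from B3LYP-D3(BJ)/def2-SVP to M06-2X/6-311+G(d,p)//B3LYP-D3(BJ)/def2-SVP raises the barrier, counted from the separated molecules, by 1.4 kcal/mol.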